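`Cl[C:8]#[N+:5][O-:2].O=C(c1ccco1)[CH:6]=[CH2:9]`

Chlorine sits on C8 of `[O-:2][N+:5]#[C:8]Cl`, at the carbon end of the chain C8, N5, O2, with the formal positive charge on N5 and the formal negative charge on O2. The partner, `[CH2:9]=[CH:6]C(=O)c1ccco1`, offers two alkene carbons. C6 bears a ketone carbonyl with a furan ring attached beyond it, while C9 is a plain methylene end. Two orientations of the chain across the alkene are open, and each closes a five-membered ring from the same five atoms. On the substituted carbon at oxygen path, `Cl[C:8]#[N+:5][O-:2].O=C(c1ccco1)[CH:6]=[CH2:9]>>O=C(c1ccco1)[C@@H:6]1[O:2][N:5]=[C:8](Cl)[CH2:9]1`, C8-C9 and O2-C6 form. On the substituted carbon at carbon path, `Cl[C:8]#[N+:5][O-:2].O=C(c1ccco1)[CH:6]=[CH2:9]>>O=C(c1ccco1)[C@@H:6]1[C:8](Cl)=[N:5][O:2][CH2:9]1`, C8-C6 and O2-C9 form. On both, C6-C9 drops to a single bond and N5-C8 drops from a triple to a double bond. The two products differ in the neighbour of the ring oxygen: `O=C(c1ccco1)[C@H:6]1[CH2:9][C:8](Cl)=[N:5][O:2]1` has O2 on C6, and `O=C(c1ccco1)[C@H:6]1[CH2:9][O:2][N:5]=[C:8]1Cl` has O2 on C9.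

From these structures the forecaster reasoned that the acyl group would make C9 the electron-poor end of the alkene. The forecaster mistook C8 for the more nucleophilic end of the dipole, which in a nitrile oxide is the oxygen, and from that premise it argued that an orbital picture should pair C8 with C9. The forecaster argued that C6 with its acyl group would be better accommodated beside the oxygen end. The forecaster judged that the chlorine on C8 would prefer a place beside the methylene end. The forecaster expected that the substituted carbon at oxygen path would have the lower barrier, and it guessed a figure for the gap.

Unless something else is named, an energy here is an electronic energy at ωB97M-V/def2-TZVP on geometries from B3LYP-D3(BJ)/def2-SVP in the gas phase, and a barrier is counted from the separated molecules. Concerning the order of the two barriers, the blind forecast that the substituted carbon at oxygen path would have the lower barrier holds: the barrier in electronic energy above the separated molecules at ωB97M-V/def2-TZVP//B3LYP-D3(BJ)/def2-SVP in the gas phase on the substituted carbon at oxygen path, 5.4 kcal/mol, is lower than that on the substituted carbon at carbon path, 6.7 kcal/mol. The blind forecast of 2.0 kcal/mol for the gap by which the substituted carbon at oxygen path would lie below the other, both barriers taken in electronic energy above the separated molecules at ωB97M-V/def2-TZVP//B3LYP-D3(BJ)/def2-SVP in the gas phase, came out 0.7 kcal/mol too large, which counts as a hit.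

What do the two saddle points look like? In each, the reacting atoms form a ring of five atoms, and in both transition states the ketone carbonyl is s-cis to the reacting C6-C9 double bond. Bond orders are Wiberg bond orders in the IAO basis and charges are IAO charges, at B3LYP-D3(BJ)/def2-SVP. How far have the new bonds come at these points? C8-C9 has covered 25% of the way to its product bond order at the transition state of the substituted carbon at oxygen path, and O2-C6 has covered 15% of the way to its product bond order. Across the fork, C8-C6 has covered 23% of the way to its product bond order at the transition state of the substituted carbon at carbon path, and O2-C9 has covered 25% of the way to its product bond order. For this second orientation the calculation adds a plain statement on the pair: O2-C9 and C8-C6 are about equally far along at the transition state of the substituted carbon at carbon path. As for the position along each path, the transition state is early in both paths.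

Turning to the charges, the two paths are about the same in the charge on C8 and the charge on O2, all at the transition state. The alkene carbons carry the difference, with C9 with a charge of -0.25 e at the transition state of the substituted carbon at oxygen path and C6 with a charge of -0.17 e. Beside these stand C9 with a charge of -0.20 e at the transition state of the substituted carbon at carbon path and C6 with a charge of -0.21 e.

For the two ring products themselves, the reaction energy in electronic energy between the separate, relaxed molecules of the two sides at ωB97M-V/def2-TZVP//B3LYP-D3(BJ)/def2-SVP in the gas phase on the substituted carbon at oxygen path, -58.9 kcal/mol, is lower than that on the substituted carbon at carbon path, -57.7 kcal/mol.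

On the computed barriers, the substituted carbon at oxygen path is favoured over the substituted carbon at carbon path, of the paths computed, and the barrier in electronic energy above the separated molecules at ωB97M-V/def2-TZVP//B3LYP-D3(BJ)/def2-SVP in the gas phase of the substituted carbon at oxygen path lies 1.3 kcal/mol below that of the substituted carbon at carbon path. The method of the geometries carries its own pair of barriers, and there the barrier in electronic energy above the separated molecules at B3LYP-D3(BJ)/def2-SVP in the gas phase on the substituted carbon at oxygen path, 0.6 kcal/mol, is lower than that on the substituted carbon at carbon path, 1.8 kcal/mol.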